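`CC[B@H-:5](C)[N+:7](C)=[CH2:6]`

Let us stand at the board and begin with the drawing. Boron B5 carries an ethyl group, a methyl group and one hydrogen, H5, and it is joined to N7. N7 carries a methyl group and is double-bonded to the methylene carbon C6. The formal negative charge is on boron, the formal positive charge on nitrogen. We write the step out: `CC[B@H-:5](C)[N+:7](C)=[CH2:6]>>CC[B:5](C)[N:7](C)[CH3:6]`.

As drawn, from left to right, this step is a hydride shift from boron to carbon in the Lewis adduct of a borane and an imine. The step starts from the Lewis adduct of the borane and the imine, and the B-N bond stays; the saddle point and the path are computed here for that adduct alone, in the gas phase.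

Reading across the arrow, H5-C6 forms, B5-H5 breaks and C6-N7 drops to a single bond. How high is the saddle point on the way from left to right? And how far does that number move when we change the kind of energy we count, or the level of theory?

We need a convention. Unless something else is named, barriers are counted from the reactant at its lowest located minimum and given in electronic energy, in the gas phase, at ωB97M-V/def2-TZVP//B3LYP-D3(BJ)/def2-SVP. On that footing, the saddle point comes out with a 28.8 kcal/mol barrier at ωB97M-V/def2-TZVP//B3LYP-D3(BJ)/def2-SVP in the gas phase, in electronic energy, above the reactant at its lowest located minimum.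

Now we go through the kinds of energy, one at a time. With zero-point energy included, we have a 27.4 kcal/mol barrier at ωB97M-V/def2-TZVP//B3LYP-D3(BJ)/def2-SVP in the gas phase, in electronic energy with zero-point energy, above the reactant at its lowest located minimum. The enthalpy of activation is the heat taken up at constant pressure in going from the reactant to the saddle point. Here the calculation has a 27.1 kcal/mol barrier at ωB97M-V/def2-TZVP//B3LYP-D3(BJ)/def2-SVP in the gas phase, in enthalpy, above the reactant at its lowest located minimum. Turning to free energy, we write down a 28.1 kcal/mol barrier at ωB97M-V/def2-TZVP//B3LYP-D3(BJ)/def2-SVP in the gas phase, in free energy (harmonic, 1 atm), above the reactant at its lowest located minimum. Giving the low modes their own treatment, we reach a 27.7 kcal/mol barrier at ωB97M-V/def2-TZVP//B3LYP-D3(BJ)/def2-SVP in the gas phase, in free energy (low modes after Grimme, 1 atm), above the reactant at its lowest located minimum. For the other standard state, the harmonic treatment gives a 28.1 kcal/mol barrier at ωB97M-V/def2-TZVP//B3LYP-D3(BJ)/def2-SVP in the gas phase, in free energy (harmonic, 1 M), above the reactant at its lowest located minimum. In that standard state, the low-mode treatment gives a 27.7 kcal/mol barrier at ωB97M-V/def2-TZVP//B3LYP-D3(BJ)/def2-SVP in the gas phase, in free energy (low modes after Grimme, 1 M), above the reactant at its lowest located minimum.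

Next we keep the geometries and change the level. The barrier in electronic energy above the reactant at its lowest located minimum in the gas phase, always with the saddle point and the minima on both sides as optimised at B3LYP-D3(BJ)/def2-SVP, comes to 29.3 kcal/mol at B3LYP-D3(BJ)/def2-SVP, 29.5 kcal/mol at B3LYP-D3(BJ)/6-31G(d), 29.6 kcal/mol at M06-2X/6-31G(d), 29.2 kcal/mol at ωB97X-D/6-311+G(d,p) and 28.8 kcal/mol at ωB97M-V/def2-TZVP. We take the shifts one by one. To begin with, going from B3LYP-D3(BJ)/def2-SVP to B3LYP-D3(BJ)/6-31G(d)//B3LYP-D3(BJ)/def2-SVP, in electronic energy in the gas phase, moves the barrier, counted from the reactant at its lowest located minimum, by 0.2 kcal/mol: the two values count as about the same. Then, going from B3LYP-D3(BJ)/def2-SVP to M06-2X/6-31G(d)//B3LYP-D3(BJ)/def2-SVP, in electronic energy in the gas phase, moves the barrier, counted from the reactant at its lowest located minimum, by 0.3 kcal/mol: the two values count as about the same. And finally, going from B3LYP-D3(BJ)/def2-SVP to ωB97X-D/6-311+G(d,p)//B3LYP-D3(BJ)/def2-SVP, in electronic energy in the gas phase, moves the barrier, counted from the reactant at its lowest located minimum, by 0.1 kcal/mol: the two values count as about the same.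

Where does the step lead? The path ends with a reaction energy of -33.8 kcal/mol at ωB97M-V/def2-TZVP//B3LYP-D3(BJ)/def2-SVP in the gas phase, in electronic energy, between the minima at the two ends of the path. The calculation also finds a reaction energy of -34.1 kcal/mol at B3LYP-D3(BJ)/def2-SVP in the gas phase, in electronic energy, between the minima at the two ends of the path.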